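I begin with the rings of `C(CC(=O)O)c1ccc[c:5]([c:6]1C)[NH:3][C:2](=[O:4])[C@@H]([C@@H](C)C(F)(F)F)c1ccc(cc1)Cl`, case A. I count two benzene rings, joined by a chain that runs through an amide. One ring carries chlorine opposite its link and sits on the carbon bonded to C2. That carbon also bears a branch ending in a trifluoromethyl group. The other ring is bonded to N3 through C5. Its carbon C6 carries a methyl group, and the ring carbon beside C6 carries a propanoic acid chain.

Then I look at `C1C[C@@H]2[C@]([C@H](C1=C)[CH2:7][C:9](=[O:13])[NH:12][c:8]1nccc[n:11]1)(C)CCCC2(C)C`, case B. A pair of fused carbon rings carries methyl groups and an exocyclic methylene group. The ring carbon beside that methylene group holds C7, and C7 is bonded to the carbonyl carbon C9. N12 links C9 to C8 of a pyrimidine ring, and C8 sits between the ring nitrogens.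

Each shows a turn about the carbon-nitrogen bond of an N-aryl amide. Each amide nitrogen carries one hydrogen and one aromatic ring. The differences sit around those atoms. In the first drawing, C6 and its methyl group flank C5. In the second, ring nitrogens flank C8. A branched carbon hangs on C2, whereas C7 hangs on C9. A neural network potential named OrbMol v2 gave the energies and coordinates.

I take the first drawing now. The side of O4 of case A is held by H3 at the start and by C5 at the end. I follow the torsions. The torsion angle O4-C2-N3-H3 of case A moves from about -5° through 64° at the saddle point to about 170°. At the start the torsion angle O4-C2-N3-C5 of case A is about -165°, at the transition state -66°, at the end about 5°. At the saddle point both groups on N3 of case A lean toward O4, one on each face of the carbonyl plane. I turn to the distances. At the saddle point C2-N3 of case A comes to 1.44 Å; it is 1.37 Å at the start and 1.36 Å at the end. At the transition state C2-O4 of case A comes to 1.20 Å; it is 1.22 Å at the start and 1.21 Å at the end. How does the geometry respond at the pivot? The sum of the three bond angles at N3 of case A is 357° at the start, about 340° in the transition structure and 359° at the end. C5-N3 of case A turns as well on the way: the tilt about C5-N3, counted from flat, of case A moves from about 80° through about 20° at the transition state to about 40°. Counting starts at the first minimum, in gas-phase electronic energy. I read off a saddle point 17.6 kcal/mol above the start for case A. Each barrier comes from one starting conformer only. The step of case A ends 1.9 kcal/mol above its start. I also note a return barrier of case A of 15.7 kcal/mol. OrbMol v2 was fitted to ωB97M-V/def2-TZVPD.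

I repeat the reading on the second drawing. The side of O13 of case B is held by H12 at the start and by C8 at the end. The dihedral angle O13-C9-N12-H12 of case B reads 82° at the transition state, against about 0° at the start and about 175° at the end. The dihedral angle O13-C9-N12-C8 of case B goes from about 180° at the start to -58° at the saddle point and to about 0° at the end. At the transition state H12 and C8 of case B straddle the carbonyl plane and lean toward O13. Now I check the bonds around the carbonyl carbon. C9-N12 of case B goes from 1.39 Å at the start to 1.46 Å at the saddle and to 1.39 Å at the end. C9-C7 of case B is 1.51 Å at the start, 1.50 Å at the transition state and 1.52 Å at the end. What happens at the pivot this time? The sum of the three bond angles at N12 of case B goes from 360° at the start to about 350° at the transition state and to 360° at the end. The tilt about N12-C8, counted from flat, of case B moves from about 0° through about 30° at the transition state to about 10°. I land on a saddle point 11.6 kcal/mol above the start for case B. The end of case B lies 3.3 kcal/mol above the start. I write down 8.3 kcal/mol for the reverse step of case B. One transition state was found per molecule, and others may exist. Which climb is the taller one? Case B passes over a barrier 6.0 kcal/mol lower than that of case A. I keep both drawings beside each other for a last look. These are different molecules, so a gap in barrier need not come from the axis alone.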